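Let us put on the board what the forecaster could see, and what not. It had the two drawn structures, the list of bonds that change, the level and the medium. It had no number of the calculation.

The reactant is `CC([C:5](N)=[O:3])[CH:4]([NH2:7])[CH2:1]O` and the product is `[H]/[N:7]=[CH:4]/C(C)[C:5](N)([OH:3])[CH2:1]O`. We read the changes off the drawings. C4-C1 breaks and C1-C5 forms, so the hydroxymethyl carbon C1 changes its partner from the amine-bearing C4 to the amide carbon C5. N7-H7 breaks and O3-H7 forms, so the amine hydrogen sits on the amide oxygen in the product. C4-N7 rises to a double bond, and C5-O3 drops to a single bond. The reacting atoms make a ring of six atoms at the saddle point.

Now the reasoning from the structures alone. The forecaster reasoned that an alkyl group shifting between two carbons held apart by a saturated centre, with no charge and no pi system to help, should be very costly, though it was mistaken to count no pi system, since the pi bond of the amide carbonyl takes part in the shift. It thought that the coupled proton transfer would ease the cost somewhat, and it expected a barrier of the kind it associates with forced skeletal migrations. The forecaster argued that giving up the amide carbonyl for a tetrahedral carbon should cost more than the new imine repays, so it expected the transition state to look like the product. The forecaster pictured C4-C1 as largely severed there, and it expected H7 to be leaving N7 for O3 with the bond to nitrogen clearly stretched.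

We turn to the geometry. The calculation gives, for the saddle point, lengths of 2.07 Å for C1-C5 and 1.78 Å for O3-H7 and 2.50 Å for C4-C1 and 1.04 Å for N7-H7 at the transition state. To ask how far each bond has changed we need a measure: the bond orders are of Wiberg's kind, in the IAO basis and the charges are IAO charges, at B3LYP-D3(BJ)/def2-SVP on the data set's geometries. On the two carbon-carbon bonds: C4-C1 stands at 82% of its change in bond order at the transition state, and C1-C5 stands at 51% of its change in bond order. On the two bonds to H7: N7-H7 stands at 16% of its change in bond order, and O3-H7 stands at 12% of its change in bond order. Setting the carbon shift beside the hydrogen shift, C4-C1 is further along than N7-H7 at the transition state, and at the transition state, C1-C5 is further along than O3-H7. Over the whole set, the four forming and breaking bonds have made 40% of their change in bond order on average at the transition state. The atoms at the two ends of the forming oxygen-hydrogen bond carry, by the calculation, a charge of -0.61 e on O3 and a charge of 0.30 e on H7.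

Now we need energies, and a convention for them: barriers are counted from the reactant as the data set optimised it on its own; unless something else is named they are given in electronic energy, in the gas phase, at B3LYP-D3/TZVP. The RGD1 data set gives the energies, at B3LYP-D3/TZVP; ours, on the set's geometries, are the bond orders and charges, at B3LYP-D3(BJ)/def2-SVP; the set assigned the saddle point to this reaction with a trained classifier, and it reports no path followed from it at a DFT level. For the forward step the calculation gives a 73.9 kcal/mol barrier in electronic energy at B3LYP-D3/TZVP in the gas phase (above the reactant as the data set optimised it on its own). Between the two sides it gives a reaction energy in electronic energy at B3LYP-D3/TZVP in the gas phase (between the molecules of the two sides, each as the data set optimised it on its own) that comes to 27.2 kcal/mol. For the way back it gives a reverse barrier in electronic energy at B3LYP-D3/TZVP in the gas phase (above the product as the data set optimised it on its own) that comes to 46.7 kcal/mol.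

That leaves the verdicts, item by item. On the height of the barrier: the blind forecast of 75.0 kcal/mol for the barrier in electronic energy at B3LYP-D3/TZVP in the gas phase (above the reactant as the data set optimised it on its own) lies 1.1 kcal/mol over the calculated value and counts as a hit. On the breaking carbon-carbon bond: the blind forecast of 2.20 Å for C4-C1 at the transition state is 0.30 Å shorter than the calculated value. On the bond from nitrogen to hydrogen: the forecast of 1.35 Å for N7-H7 is 0.31 Å longer than the calculated value. On the look of the saddle point: the blind forecast that the transition state would be late does not hold: the transition state is central.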